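`[BH3-:4][NH3+:1].Fc1c(F)c(F)c([C:7](C(F)F)=[O:5])c(F)c1F>>[BH2:4][NH2:1].Fc1c(F)c(F)c([C@H:7](C(F)F)[OH:5])c(F)c1F`

`[BH3-:4][NH3+:1].COc1cccc([C:7](C(F)F)=[O:5])c1>>[BH2:4][NH2:1].COc1cccc([C@H:7](C(F)F)[OH:5])c1`

One class holds both reactions shown: taken from left to right as drawn, either one is a transfer of two hydrogens from an amine borane to a carbonyl group.

Both the pentafluorophenyl member and the 3-methoxyphenyl member start from the same amine borane, drawn with a positive charge on N1 and a negative charge on B4, and in both the carbonyl carbon C7 carries a difluoromethyl group. On the left-hand side of each reaction stand that amine borane and a ketone, with C7 double-bonded to O5. On the right-hand side stand an uncharged boron-nitrogen compound, which has B4 and N1 but has lost H1 and H4, and an alcohol. The right-hand side has two bonds that the left-hand side lacks: H1-O5 forms, and H4-C7 forms. Two bonds are gone: H1-N1 breaks, and B4-H4 breaks. C7-O5 drops to a single bond. All of this is common to the two members.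

The one group that is changed is the aromatic ring on C7, and it stands directly on that atom on both sides of each reaction. In the pentafluorophenyl member, one ring carbon is bonded to C7 and the other five each carry fluorine. In the 3-methoxyphenyl member, the ring carries a methoxy group two ring bonds away from the carbon bonded to C7. Those fluorine atoms and that methoxy group stand on the ring, away from the atoms whose bonds change.

The level B3LYP-D3(BJ)/def2-SVP and the gas phase are common to the four reaction energies; the same structures, optimised at B3LYP-D3(BJ)/def2-SVP, are used for both kinds of energy, and the harmonic frequencies come from that level; which member has the lower, that is the more negative, reaction energy is said only for differences above 1.0 kcal/mol; either member's reaction energy is a difference between the separate, relaxed molecules of the two sides: right-hand side less left-hand side; in the zero-point-corrected energy each molecule's electronic energy is raised by the zero-point energy of its harmonic vibrations.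

In electronic energy the reaction energy of the pentafluorophenyl member is -29.9 kcal/mol and that of the 3-methoxyphenyl member -22.0 kcal/mol: a difference of 7.9 kcal/mol, and the pentafluorophenyl member lies lower.

The pentafluorophenyl member has a reaction energy of -28.4 kcal/mol in the zero-point-corrected energy, the 3-methoxyphenyl member one of -20.9 kcal/mol; the two differ by 7.5 kcal/mol, with the pentafluorophenyl member the lower.

On paper, the 3-methoxyphenyl member's reaction forwards and the pentafluorophenyl member's backwards add up to an exchange, whose energy is the 3-methoxyphenyl member's reaction energy less the pentafluorophenyl member's.

Between electronic energy and the zero-point-corrected energy the shifts in reaction energy are +1.5 kcal/mol for the pentafluorophenyl member, +1.1 kcal/mol for the 3-methoxyphenyl member; the difference reads +7.9 kcal/mol in electronic energy and +7.5 kcal/mol in the zero-point-corrected energy and so changes by 0.4 kcal/mol.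

In this class, where 271 pairs of 249 reactions are counted, by size, reaction energies shift by 1.5 kcal/mol in the median and differences change by 0.2 kcal/mol; eight in ten differences change by no more than 0.4 kcal/mol; for the 198 pairs that can be ranked in electronic energy, the ranking in the zero-point-corrected energy is the same in 186, reversed in none and too close to call in 12; this pair is part of that count.

Given a further pair from this class, the difference in electronic energy is kept as the estimate in the zero-point-corrected energy, with 0.4 kcal/mol either way covering eight cases out of ten; in 186 of the 198 ranked pairs the lower member stays the same; for a single reaction energy the median shift is 1.5 kcal/mol, two times the difference's 0.2 kcal/mol or more; the accuracy of the harmonic treatment is not what these counts test.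

The rule, applied to this pair, misses by 0.4 kcal/mol, within the 0.4 kcal/mol allowed; in electronic energy as in the zero-point-corrected energy, the lower reaction energy belongs to the pentafluorophenyl member.

How often such an estimate holds was counted on some computed cases of the class; for further cases it may hold less often.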